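Every bond stays in place on both sides of this step, and each atom keeps its partners: `c1cc(ccc1)CC1=C(CCc2ccccc21)/[CH:1]=[CH:2]/[C:5](=[O:7])[N:3]1[CH2:6]CCC[CH2:4]1`. I read the moving part off the drawing. C5 is the carbonyl carbon, bonded to O7, to the alkene carbon C2 and to N3 of the piperidine ring. The motion is a rotation about the carbon-nitrogen bond of a tertiary amide. C4 and C6 are the ring methylenes on N3. The side of O7 is held by C6 in the form it leaves and by C4 in the form it reaches. C6 and C4 are alike in the drawing, so any gap between the ends comes from the shape of the rest. Far from the amide, I see a benzyl group on the dihydronaphthalene ring, and the alkene links that ring to C5. The source of the energies and geometries is OrbMol v2, which is a neural network potential.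

The forecaster began with the resting amide, where the nitrogen fed its lone pair into the carbonyl, gave the bond partial double character and kept N3 nearly flat. Turning the piperidine ring out of the amide plane removed that donation, and the forecaster pictured N3 going pyramidal and the bond stretching toward a single bond. The ring methylenes looked almost equivalent, so the motion was treated as a degenerate exchange with ends very close in energy. The better saddle, in this reasoning, was the one that relieved crowding and pointed the lone pair away from O7. The forecaster placed the barrier below that of a simple dialkyl acetamide, since the conjugated alkene already competed with nitrogen for the carbonyl and the methylene beside C2 gave up some strain on twisting. The alkene was thought to stay conjugated at the saddle and to gain a little once nitrogen stopped competing, while the distant benzyl and dihydronaphthalene groups were set aside. The absence of any surrounding medium to stabilise the polar ground state seemed one further reason for a modest barrier.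

Now I open the calculation and go to the moving bond first. At the saddle point C5-N3 reads 1.44 Å; it is 1.36 Å in the form it leaves and 1.37 Å in the form it reaches. The guess of 1.45 Å for the axis at the saddle point was 0.01 Å too long. I look at the nitrogen next. At the transition state the sum of the three bond angles at N3 comes to about 335°; it is 360° in the form it leaves and 360° in the form it reaches. Then I follow the ring as it turns. The dihedral angle O7-C5-N3-C4 passes from about 170° in the form it leaves to 63° in the transition structure and to about 5° in the form it reaches. The torsion O7-C5-N3-C6 is about -5° in the form it leaves, -62° in the transition structure and about 175° in the form it reaches. At the transition state C6 and C4 straddle the carbonyl plane and lean toward O7. I check the carbonyl side last. C5-C2 moves from 1.49 Å through 1.48 Å in the transition state to 1.49 Å. C5-O7 passes from 1.22 Å in the form it leaves to 1.21 Å in the transition state and to 1.22 Å in the form it reaches. The tilt about C5-C2, counted from flat, reads about 0° in the transition state, against about 15° in the form it leaves and about 0° in the form it reaches. I keep in mind where these numbers come from. The potential was fitted to ωB97M-V/def2-TZVPD. Now I turn to the energies. Barriers start from the starting form, in gas-phase electronic energy, unless said otherwise. I find a climb of 16.3 kcal/mol in electronic energy to the saddle point. The path started from a single initial conformer. The forecast of 14.0 kcal/mol for the barrier in electronic energy was 2.3 kcal/mol too low. I add 16.4 kcal/mol as the free energy of activation at 298 K (low modes after Grimme) to my notes. The end minus the start comes to 0.2 kcal/mol in electronic energy, and the two count as level. The free energy of the step at 298 K comes to -0.2 kcal/mol. Only one of the two ways over the top was computed.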